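Start with the ring of six reacting atoms at the saddle point of this step: `Br[c:9]1[cH:2][cH:3]o[cH:4]1.C[C:1](c1ncco1)=[S:8]>>C[C@@:1]1(c2ncco2)[C@@H:4]2O[C@@H:3]([CH:2]=[C:9]2Br)[S:8]1`. The step drawn here, read from left to right, is a hetero-Diels-Alder reaction of a diene with a thiocarbonyl compound. What are you looking at on the left? `Br[c:9]1[cH:2][cH:3]o[cH:4]1` is a furan: C3 and C4 are each bonded to the ring oxygen, C2 bears a hydrogen, and C9 bears the bromine. Its diene runs C4, C9, C2, C3. The partner, `C[C:1](=[S:8])c1ncco1`, is a thioketone: C1 is double-bonded to S8 and bears a methyl group and an oxazole ring, attached through the oxazole carbon between nitrogen and oxygen. Which atoms make up the ring you began with? C4, C9, C2, C3, S8 and C1. Which bonds change? C4-C1 forms, and C3-S8 forms. C1-S8, C4-C9 and C2-C3 each drop to a single bond, and C9-C2 rises to a double bond. What is new in `C[C@:1]1(c2ncco2)[S:8][C@@H:3]2[CH:2]=[C:9](Br)[C@H:4]1O2`? C1 is now a saturated carbon bearing S8, C4, the methyl group and the oxazole ring, and the oxygen bridges the saturated carbons C3 and C4. The two barriers are taken from the separated molecules; one level serves throughout, B3LYP-D3(BJ)/def2-SVP in the gas phase, for geometries and harmonic frequencies too; in this class two molecules meet at the saddle point. The path computed for this step runs through the exo saddle point, though the endo one is lower in energy. At absolute zero the vibrations still hold energy, the zero-point energy; its change up to the saddle point corrects the electronic barrier. +1.1 kcal/mol: that is the correction of this step, whose barrier is 8.1 kcal/mol in electronic energy and 9.2 kcal/mol with zero-point energy. Counted over 148 of the class's steps, the correction has a median of +1.4 kcal/mol; the middle four fifths reach from +0.9 kcal/mol to +1.8 kcal/mol; the step told here lies inside that range. For a further step of the class: its electronic barrier plus 1.4 kcal/mol, margin 0.5 kcal/mol: enough in at least four of five counted steps. Applied here the rule yields 9.5 kcal/mol, the calculation 9.2 kcal/mol; that leaves 0.3 kcal/mol, which is inside the margin.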